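`COC(=O)c1ccc([C:1]#[N+:8][CH-:7]/[CH:6]=[CH:2]\[CH3:5])cc1`

Keep your eye on one atom, C1, the position that varies in this series. Four groups are tried there: 4-(methoxycarbonyl)phenyl, phenyl, tert-butyl and 4-acetylphenyl. Take the 4-(methoxycarbonyl)phenyl member as drawn: `COC(=O)c1ccc([C:1]#[N+:8][CH-:7]/[CH:6]=[CH:2]\[CH3:5])cc1>>COC(=O)c1ccc(/[CH:1]=[N:8]/[CH:7]=[CH:6]\[CH:2]=[CH2:5])cc1`.

What happens in it? Read the labels along the chain from C1 through N8, C7, C6 and C2 to the methyl carbon C5. C1 and N8 are joined by a drawn triple bond, N8 bears a formal positive charge and C7 a formal negative one. H5 starts on C5 and ends on C1: H5-C5 breaks and H5-C1 forms. All four members share this change. Along the chain, C5-C2 rises to a double bond, C6-C7 rises to a double bond, C2-C6 drops to a single bond, and C1-N8 drops to a double bond.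

Now, what differs? Set the other partners beside the reaction you have just read: the phenyl member, `[CH3:5]/[CH:2]=[CH:6]\[CH-:7][N+:8]#[C:1]c1ccccc1`, the 4-acetylphenyl member, `[CH3:5]/[CH:2]=[CH:6]\[CH-:7][N+:8]#[C:1]c1ccc(C(C)=O)cc1`, and the tert-butyl member, `[CH3:5]/[CH:2]=[CH:6]\[CH-:7][N+:8]#[C:1]C(C)(C)C`. The chain from C1 to C5 is drawn alike in each; the change lies in the group on C1, and C1 is the atom that takes up H5. Three members put a benzene ring directly on C1. Of these three, the 4-(methoxycarbonyl)phenyl and 4-acetylphenyl members carry a carbonyl group on the ring, opposite the point where C1 is attached. The tert-butyl member stands apart: C1 bears a carbon with three methyl groups, and there is no ring at all.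

That leaves you two open questions. How high is the barrier in each member? And which other quantity changes from member to member along with it?

One convention comes in here: unless something else is named, an energy here is an electronic energy at ωB97M-V/def2-TZVP on geometries from B3LYP-D3(BJ)/def2-SVP in the gas phase and a barrier is counted from the minimum at the reactant end of the path. So, how high? In rising order of the barrier in electronic energy above the minimum at the reactant end of the path at ωB97M-V/def2-TZVP//B3LYP-D3(BJ)/def2-SVP in the gas phase: the 4-acetylphenyl member, 11.2 kcal/mol; the tert-butyl member, 13.0 kcal/mol, and the 4-(methoxycarbonyl)phenyl member, 13.1 kcal/mol, and the phenyl member, 13.3 kcal/mol, about the same. Across the four you are looking at a range of 2.1 kcal/mol between the lowest and the highest value of the barrier in electronic energy above the minimum at the reactant end of the path at ωB97M-V/def2-TZVP//B3LYP-D3(BJ)/def2-SVP in the gas phase in the series.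

Next, the reaction energy. Does it change from member to member along with the barrier? In rising order of the reaction energy in electronic energy between the minima at the two ends of the path at ωB97M-V/def2-TZVP//B3LYP-D3(BJ)/def2-SVP in the gas phase: the tert-butyl member, -27.0 kcal/mol; the 4-acetylphenyl member, -25.5 kcal/mol, and the phenyl member, -25.0 kcal/mol, about the same; the 4-(methoxycarbonyl)phenyl member, -23.6 kcal/mol.

Now look inside the saddle point. You need one more convention for this: charges are IAO charges and bond orders are Wiberg bond orders in the IAO basis, at B3LYP-D3(BJ)/def2-SVP. How far have the two bonds to H5 come? In the 4-acetylphenyl member, H5-C1 has covered 40% of the way to its product bond order at the transition state of the 4-acetylphenyl member, and H5-C5 has covered 42% of the way to its product bond order. For the tert-butyl member, H5-C1 has covered 42% of the way to its product bond order at the transition state of the tert-butyl member, and H5-C5 has covered 43% of the way to its product bond order. At the transition state of the 4-acetylphenyl member, H5-C5 and H5-C1 are about equally far along, and H5-C5 and H5-C1 are about equally far along at the transition state of the tert-butyl member. The transition state is central in all four members.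

How close is H5 to C1 at that point? The tert-butyl member has an H5-C1 distance of 1.43 Å at the transition state of the tert-butyl member, and the 4-acetylphenyl member has an H5-C1 distance of 1.45 Å at the transition state of the 4-acetylphenyl member. In the phenyl member the calculation finds an H5-C1 distance of 1.45 Å at the transition state of the phenyl member, and the 4-(methoxycarbonyl)phenyl member has an H5-C1 distance of 1.45 Å at the transition state of the 4-(methoxycarbonyl)phenyl member.

One quantity remains: the charge. On C1, the atom that bears the varied group, the tert-butyl member carries a charge of 0.03 e on C1 at the transition state of the tert-butyl member, and the phenyl member carries a charge of 0.01 e on C1 at the transition state of the phenyl member. The 4-acetylphenyl member has a charge of 0.02 e on C1 at the transition state of the 4-acetylphenyl member, and the 4-(methoxycarbonyl)phenyl member has a charge of 0.02 e on C1 at the transition state of the 4-(methoxycarbonyl)phenyl member. On C5, the atom that H5 leaves, the 4-acetylphenyl member shows a charge of -0.35 e on C5 at the transition state of the 4-acetylphenyl member, and the tert-butyl member shows a charge of -0.36 e on C5 at the transition state of the tert-butyl member.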